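`N#C[C@@H:5]1[C:7](=O)[CH:4]=[C:2]1c1ccco1`

A cyano group and one hydrogen sit on C5, a furan ring sits on C2, joined through the carbon next to the furan oxygen, a carbonyl oxygen sits on C7, and C4 bears one hydrogen. These four carbons make up the four-membered ring of the reactant, in which C2 and C4 are doubly bonded and C5, a stereocentre, is bonded to both C7 and C2. The reaction as drawn is `N#C[C@@H:5]1[C:7](=O)[CH:4]=[C:2]1c1ccco1>>N#C/[CH:5]=[C:2](\c1ccco1)[CH:4]=[C:7]=O`. As drawn, from left to right, this step is an electrocyclic ring opening of a cyclobutenone to a vinylketene. C7-C5 breaks, which opens the ring into a chain. The stereocentre at C5 is lost with it. C2-C4 drops to a single bond. C2-C5 rises to a double bond, with the cyano group on C5 and the furan ring on C2 drawn cis across it. C7-C4 rises to a double bond, which leaves C7 doubly bonded to both C4 and its oxygen at the end of the new chain. Electronic energies in the gas phase, barriers from the minimum at the reactant end of the path; both levels on geometries from B3LYP-D3(BJ)/def2-SVP. At M06-2X/def2-TZVP this step's barrier is 19.8 kcal/mol, at ωB97M-V/def2-TZVP 20.6 kcal/mol: a move by +0.8 kcal/mol. Of its class 96 steps are computed alike: for them that move has a median of +0.9 kcal/mol, and eight of ten lie between +0.6 kcal/mol and +1.5 kcal/mol: this step lies inside that span. What carries over to a next step computed alike is the barrier at M06-2X/def2-TZVP plus the class's median, with an allowance of 0.6 kcal/mol, as an estimate of the barrier at ωB97M-V/def2-TZVP: of the steps counted, eight of ten or more bear that out. If nothing is added, this step's barrier at M06-2X/def2-TZVP is 0.8 kcal/mol off the one at ωB97M-V/def2-TZVP; once the median is added the distance is 0.1 kcal/mol (the sum: 20.7 kcal/mol): within the allowance. This step belongs to the 96 steps counted.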